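`[cH:1]1[cH:6][n:10][n:9][cH:2][n:7]1.C1CC1[CH:5]=[CH2:8]`

Two bonds have to be made here, C6-C5 and C2-C8, and we put them on the board with the whole reaction as drawn: `[cH:1]1[cH:6][n:10][n:9][cH:2][n:7]1.C1CC1[CH:5]=[CH2:8]>>C1CC1[C@@H:5]1[C@H:6]2[CH:1]=[N:7][C@H:2]([N:9]=[N:10]2)[CH2:8]1`. As drawn, from left to right, this step is a Diels-Alder reaction of an azine with an alkene. No bond has to be broken outright, and the remaining changes all happen between atoms that stay joined.

Let us read the partners. The ring of `[cH:1]1[cH:6][n:10][n:9][cH:2][n:7]1` runs C1, C6, N10, N9, C2, N7 and back to C1, with hydrogen on the three carbons and the three nitrogens bare. C6 and C2 face each other across that ring, with N10 and N9 between them on one side and C1 and N7 on the other. The alkene `[CH2:8]=[CH:5]C1CC1` carries a cyclopropyl group on C5 and ends in a methylene at C8. C5 joins C6 and C8 joins C2, so the two alkene carbons span the ring. In `[CH:1]1=[N:7][C@H:2]2[CH2:8][C@H:5](C3CC3)[C@@H:6]1[N:10]=[N:9]2`, C6 and C2 are bridgeheads, each with one hydrogen, and three bridges link them: C5 and C8, N10 and N9, C1 and N7. Reading the drawing across, N10-N9 and C1-N7 each rise to a double bond, and C5-C8, C1-C6, C6-N10, N9-C2 and C2-N7 each drop to a single bond.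

What do we want from the path? How high is the transition state, and where on the path does it lie? Does the path run in one stage or several? Where along the stretch in which the bonds change does each new bond reach its midpoint? And what separates the two ends in energy?

For the energies, unless something else is named, an energy here is an electronic energy at B3LYP-D3(BJ)/def2-SVP in the gas phase, and a barrier is counted from the complex of the two partners. For the bonds, by bond order is meant the Wiberg bond order in the IAO basis.

The gaps from C6 to C5 and from C2 to C8 are what we watch as we walk the path from the reactant end. In the calculation, 4% into the stretch of the path in which the bonds change, the electronic energy at B3LYP-D3(BJ)/def2-SVP in the gas phase stands at 9.0 kcal/mol above the complex of the two partners; C6-C5 is 2.70 Å long (bond order 0.05), C2-C8 is 2.57 Å long (0.06).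

Now we walk on to the top of the path. Where does the transition state lie? The transition state comes at 53% of the stretch of the path in which the bonds change. Judged by how far the bond changes have come, the transition state is central. The transition state carries a barrier in electronic energy above the complex of the two partners at B3LYP-D3(BJ)/def2-SVP in the gas phase that comes to 21.5 kcal/mol. Beside that we set a barrier in electronic energy above the complex of the two partners at ωB97M-V/def2-TZVP//B3LYP-D3(BJ)/def2-SVP in the gas phase that comes to 23.5 kcal/mol.

Now the midpoints of the two new bonds. C6-C5 is half changed at 62% of the stretch of the path in which the bonds change. C2-C8 is half changed at 55% of that stretch.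

And the shape of the whole path? The path has a single stage.

Past the transition state we return to the two gaps we have been watching. On the computed path, 98% into the stretch of the path in which the bonds change, the electronic energy at B3LYP-D3(BJ)/def2-SVP in the gas phase stands at 3.1 kcal/mol below the complex of the two partners; C6-C5 is 1.74 Å long (bond order 0.85), C2-C8 is 1.61 Å long (0.92). At 98% of that stretch the path is not yet at its end: the energy there lies 6.5 kcal/mol above the minimum at the product end of the path. The step as a whole has a -9.6 kcal/mol reaction energy in electronic energy between the minima at the two ends of the path at B3LYP-D3(BJ)/def2-SVP in the gas phase. B3LYP-D3(BJ)/def2-SVP puts this step's reaction energy too high: on the same geometries ωB97M-V/def2-TZVP gives -14.9 kcal/mol.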